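Begin at the reactant end of the path, with the structures as drawn: `C=C/[CH:3]=[N+:9](/C)[O-:2].FC(F)(F)[C:8]1=[CH:4]CCC1>>C=C[C@@H:3]1[N:9](C)[O:2][C@@H:4]2CCC[C@:8]12C(F)(F)F`

The step drawn here, read from left to right, is a 1,3-dipolar cycloaddition of a nitrone to an alkene. The group on the reacting carbon of the ring sits under the dipole's middle atom, and the ring that holds the reacting double bond points away from that atom.

What do you have on the left? The nitrone carries a vinyl group on C3, and C3 is double-bonded to N9. N9 carries a methyl group and the positive formal charge, and it is bonded to O2, which carries the negative formal charge. The alkene is a five-membered carbon ring with its double bond between C8 and C4. The trifluoromethyl group stands on C8, and C4 carries one hydrogen.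

And on the right? Two bonds form, C3-C8 and O2-C4. Follow the atoms round and you see a new five-membered ring closing through C3, N9, O2, C4 and C8. C3-N9 drops to a single bond, and C8-C4 drops to a single bond as well. The old carbon ring stays in place and shares C4 and C8 with the new ring, so you end with two fused five-membered rings. C3 keeps its vinyl group, N9 keeps its methyl group, and C8 keeps the trifluoromethyl group. Neither N9 nor O2 has a formal charge on the right.

Now to the path. The level is B3LYP-D3(BJ)/def2-SVP in the gas phase, the energies are given in electronic energy and a barrier is counted from the complex of the two partners, unless something else is named. Bond orders are Wiberg bond orders in the IAO basis.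

How far apart do C3 and C8 stand along the way, and O2 and C4? 23% of the way along the stretch of the path in which the bonds change, the electronic energy at B3LYP-D3(BJ)/def2-SVP in the gas phase lies 10.9 kcal/mol above the complex of the two partners; C3-C8 measures 2.63 Å (bond order 0.10), O2-C4 measures 2.24 Å (0.16).

Where does the transition state lie? 53% of the stretch of the path in which the bonds change lies before the transition state.

And what do C3-C8 and O2-C4 look like at that point? 53% of the way along the stretch of the path in which the bonds change, the electronic energy at B3LYP-D3(BJ)/def2-SVP in the gas phase lies 17.1 kcal/mol above the complex of the two partners; C3-C8 measures 2.27 Å (bond order 0.35), O2-C4 measures 1.93 Å (0.46).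

From the point at 53% of that stretch the energy has 31.8 kcal/mol yet to fall to the minimum at the product end of the path. The step shows a reaction energy that comes to -14.7 kcal/mol in electronic energy between the minima at the two ends of the path at B3LYP-D3(BJ)/def2-SVP in the gas phase.

How high is the barrier that the step has to pass? The calculation gives a 17.1 kcal/mol barrier in electronic energy above the complex of the two partners at B3LYP-D3(BJ)/def2-SVP in the gas phase. Beside it stands a 19.0 kcal/mol barrier in electronic energy above the complex of the two partners at ωB97M-V/def2-TZVP//B3LYP-D3(BJ)/def2-SVP in the gas phase. The path has a single stage.

Is this transition state early, central or late? At the transition state the two forming bonds stand, on average, at 43% of their change in bond order; under 40% counts as early and over 60% as late, so it is central; the per cent of the stretch measures something else, the place on the way.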